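Bonds to make and break, by atom label, in `CC(C)C[C-:6]([CH:5]=[CH2:4])[N+:1]#[C:2]C>>CC(C)C[C:6]1=[CH:5][CH2:4][C:2](C)=[N:1]1`. The step drawn here, read from left to right, is a 1,5-electrocyclisation of a C-vinyl nitrile ylide. C2-C4 is the one bond to make, and no bond is drawn as breaking. Now the reactant, for my own later reference: it is an open chain with formal charges on two neighbouring atoms, the minus on C6 and the plus on N1. C6 bears the isobutyl group and is bonded to both C5 and N1. C5 carries one hydrogen and a double bond to C4, a methylene end. N1 is triple-bonded to C2, and C2 carries a methyl group. Read along the chain, the five atoms run C4, C5, C6, N1, C2, with C4 and C2 at its two ends. When those ends join, C5-C4 drops to a single bond and C6-C5 rises to a double bond. The product is a neutral five-membered ring, with C4 as its methylene and a double bond from C2 to N1.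
The two barriers are taken from the reactant at its lowest located minimum; one level serves throughout, B3LYP-D3(BJ)/def2-SVP in the gas phase, for geometries and harmonic frequencies too; in this class one molecule passes through the saddle point. To the electronic barrier is added the change in zero-point energy, the energy that a molecule's vibrations keep even at absolute zero. In electronic energy the barrier is 13.0 kcal/mol, with zero-point energy 12.3 kcal/mol: this step's correction comes to -0.7 kcal/mol. Over 73 counted steps of the class: a median correction of -0.5 kcal/mol, -0.6 kcal/mol to -0.3 kcal/mol for four in five; this step's correction lies under that range. For a further step of the class: its electronic barrier less 0.5 kcal/mol, margin 0.2 kcal/mol: enough in at least four of five counted steps. Here: 12.5 kcal/mol with the median correction, 12.3 kcal/mol by the calculation: 0.2 kcal/mol apart, inside the margin; the margin is the longer of that range's two sides from the median, so a step beyond the end nearer the median can still lie inside it.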